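Here is the step on the board today: `C1CC[NH+:4](C1)[C@](c1c(C)nc(CO)c(n1)C)([O-:9])OC.[nH:2]1cccc[c:5]1=[O:7]>>c1([C@]([OH:9])([N:4]2CCCC2)OC)nc(C)c(CO)nc1C.[OH:7][c:5]1cccc[n:2]1`.

The forecaster thought of charge separation the moment it saw these structures. It reasoned that an alkoxide next to an ammonium centre on the same carbon should be very high in energy. Removing that separation should drive the step strongly downhill, so the transition state should be early. The forecaster reasoned that loss of zero-point energy in the two stretching modes should lower the barrier further. It thought the free-energy treatment should change little.

And the protons? The forecaster pictured the pyridone giving H2 to O9 while O7 takes H4 from N4. The forecaster reasoned that the alkoxide should be much more basic than the deprotonated pyridone nitrogen, so it expected O9 to bind H2 strongly. It expected N4 to hold H4 more firmly, and it reasoned that O7 should grow more basic as negative charge develops on the pyridone unit. It pictured H4 in flight towards O7 at the transition state. The forecaster concluded with one figure for the barrier and one length each for N2-H2 and for the forming H4-O7 bond.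

What can you read off the drawing itself? In the substrate, O9 carries the negative charge and N4 the positive charge. O9-H2 and H4-O7 form, while N4-H4 and N2-H2 break. The change drawn is a proton relay via 2-pyridone that turns a zwitterionic tetrahedral adduct into the neutral one.

Now you need energies. Energies are gas-phase free energy (298 K, 1 atm, low modes after Grimme), measured from the path's first minimum, unless noted; at the start of the path the molecules form one complex. The coordinates and energies were produced by a neural network potential named OrbMol v2.

So how high is the climb? The calculation shows a barrier that comes to 2.6 kcal/mol. The blind guess of 2.5 kcal/mol for the barrier ended up 0.1 kcal/mol too low. Next comes a 0.5 kcal/mol reaction energy from the first minimum to the last, with the products together as one complex. At this level, and between these two minima, the guess of a strongly downhill step did not hold. The barrier is that of one initial conformer.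

Let us turn to the geometry, and take H2 to begin with. In the reactant you find N2-H2 at 1.05 Å at the reactant end of the path. At the transition state the same bond shows N2-H2 of length 1.36 Å in the transition structure. The forecast of 1.35 Å for N2-H2 ended up 0.01 Å too short. What about the partner of that bond at H2? The saddle point has an O9-H2 distance of 1.15 Å in the transition state, and the product has O9-H2 measuring 0.99 Å at the path's product end.

Now H4, where does it sit? The reactant has N4-H4 of length 1.04 Å at the reactant end, and the saddle point has an N4-H4 separation of 1.08 Å at the transition state. N4-H4 at the transition state, 1.08 Å, is shorter than N2-H2, 1.36 Å.

How far has each bond changed? The bond orders are Wiberg's, taken from GFN2-xTB. For the two bonds at H2, the saddle point shows a bond order of 0.52 for O9-H2 at the transition state and a bond order of 0.35 for N2-H2. For the bonds at H4 and the bond from O7 to the ring, you read a bond order of 0.72 for N4-H4, a bond order of 0.17 for H4-O7 and a bond order of 1.41 for O7-C5.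

One distance remains, the one between H4 and O7. In the product you have an H4-O7 distance of 1.01 Å at the product end of the path. The saddle point has H4-O7 at 1.53 Å at the transition state. The guess of 1.40 Å for H4-O7 lay 0.13 Å too short. The potential approximates ωB97M-V with def2-TZVPD. The energy of the saddle point was lowered by three tenths of a kcal/mol, a correction fitted to DFT on like steps.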